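The question: which bonds change in the step `C/[N:6]=[C:4](C)\[C:5](N)=[C:8](/C)N>>C[N:6]1[C:4](C)=[C:5](N)[C:8]1(C)N`, how high is its barrier, and where does that barrier stand among the steps of its class?

C8-N6 is the bond to be made; no bond has to break outright, and C5-C8, C5-C4 and C4-N6 change their order. A class means here the same pattern of bonds that form, break or change their order, between the same elements; its members are steps of two public data sets, computed anew.

The reactant is a neutral, open-chain azadiene with no formal charges. Its four reacting atoms lie in the chain N6, C4, C5, C8, with one double bond between N6 and C4, a second between C5 and C8, and the single bond C5-C4 joining them. N6 bears a methyl group. C4 also bears a methyl group, and C5 bears an amino group. C8, at the other end of the chain from N6, bears a methyl group and an amino group. This is a step of one molecule, with no partner, and the product is an isomer of the reactant.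

C8-N6 forms between the two ends of the chain. C5-C8 drops to a single bond, C4-N6 drops to a single bond, and C5-C4 rises to a double bond. At the saddle point, the reacting atoms N6, C4, C5 and C8 form a ring of four atoms. The three methyl groups and the two amino groups stay on their atoms, and no hydrogen shifts.

New in the product is a four-membered ring of one nitrogen and three carbons, with its double bond between C4 and C5. N6 now has three single bonds, to its methyl group, C4 and C8, and C8 is a saturated ring carbon that bears the methyl and amino groups.

Gas phase, electronic energies, barriers from the minimum at the reactant end of the path; the geometries come from B3LYP-D3(BJ)/def2-SVP. Between M06-2X/def2-TZVP and ωB97M-V/def2-TZVP this step's barrier moves by -1.8 kcal/mol: from 46.6 kcal/mol to 44.8 kcal/mol. Its class, 261 steps computed alike, has a median of -1.6 kcal/mol for that change, with eight of ten from -2.2 kcal/mol to -1.2 kcal/mol: this step lies inside that span. For a next step of this class computed alike: add the class's median to the barrier at M06-2X/def2-TZVP and allow for 0.6 kcal/mol: in eight of ten or more of these steps the sum lay that near the barrier at ωB97M-V/def2-TZVP. On this step itself 46.6 kcal/mol with the median added gives 45.0 kcal/mol, 0.2 kcal/mol from the 44.8 kcal/mol at ωB97M-V/def2-TZVP: within that allowance; with nothing added the two barriers lie 1.8 kcal/mol apart; this step is one of the 261 steps counted.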